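Picture the forecaster's desk before you look at anything else. What lay on it? The drawn structures, the list of bonds that change, the level of theory and the medium, and the questions to be answered. What was missing? Every number of the calculation: no energy, no length, no bond order, no charge.

So start where it started, with the reactant `COc1ccccc1[C@@H:2]1[CH2:1][C:4](=O)[N:6]1C`. You see a ring of four atoms. One ring carbon carries the aryl group with its methoxy substituent, its neighbour is a methylene carbon, then comes the carbonyl carbon, and the ring nitrogen with its methyl group completes the circuit. The products are the alkene `[CH2:1]=[CH:2]c1ccccc1OC` and a second fragment, `C[N:6]=[C:4]=O`. The ring comes apart in one step. C1-C4 breaks. C2-N6 breaks. C1-C2 rises to a double bond, and N6-C4 rises to a double bond.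

How did the forecaster go on from there? The forecaster reasoned that an even, synchronous opening of such a ring is orbitally disfavoured. It expected one of the two bonds to be stretched much further than the other at the transition state. Which one? The forecaster argued that stretching the bond from the benzylic carbon to nitrogen would put cationic character next to the aryl ring, and it thought that the ring and its methoxy group would stabilise this. The forecaster pictured the negative charge left on nitrogen as spread into the carbonyl group. Pulling on the other bond would, in the forecaster's view, place charge on a methylene carbon with nothing to support it. The benzylic bond to nitrogen was therefore expected to be the long one, and the bond from the methylene carbon to the carbonyl carbon was expected to remain partly intact. For the barrier, the forecaster reasoned that the plain parent ring would need a great deal of energy to split this way, and it expected the benzylic stabilisation to take something off that value. With one bond guessed at a middling stage and the other further on, the forecaster concluded that the transition state would be central overall.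

Now turn to the calculation, and begin with geometry. Where do the two bonds start? The optimised reactant has C1-C4 measuring 1.54 Å at the reactant end of the path and C2-N6 measuring 1.47 Å. Take the carbon-carbon bond on to the saddle point, and you find C1-C4 measuring 1.67 Å at the transition state. On this length, the forecast of 2.05 Å for C1-C4 came out 0.38 Å too long. What about the bond to nitrogen? The same structure shows C2-N6 measuring 2.60 Å. The forecast of 2.35 Å for C2-N6 came out 0.25 Å too short.

Lengths are one way of asking how far a bond has gone; bond orders are another. One convention before you use them: charges are IAO charges and bond orders are Wiberg bond orders in the IAO basis, at B3LYP-D3(BJ)/def2-SVP. At the saddle point, the bond order of C1-C4 at the transition state, 0.70, is larger than that of C2-N6, 0.14. Put as progress along each bond's own path, C1-C4 has covered 25% of the way to its product bond order at the transition state, while C2-N6 has covered 85% of the way to its product bond order. The two bonds that are to become double stand at the same point as C1-C2 with a bond order of 1.21 and N6-C4 with a bond order of 1.47. And the average over the pair that breaks? There the two breaking bonds have made 55% of their change in bond order on average. As for the place of the saddle point along the path, the blind forecast that the transition state would be central holds: the transition state is central.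

That leaves the height of the climb. You need to know how energies are quoted: barriers are counted from the minimum at the reactant end of the path; unless something else is named they are given in electronic energy, in the gas phase, at ωB97M-V/def2-TZVP//B3LYP-D3(BJ)/def2-SVP. For the end of the path, the computed energies give a reaction energy in electronic energy between the minima at the two ends of the path at ωB97M-V/def2-TZVP//B3LYP-D3(BJ)/def2-SVP in the gas phase that comes to 13.2 kcal/mol. How high is the saddle point itself? Splitting the ring costs a barrier of 51.5 kcal/mol in electronic energy above the minimum at the reactant end of the path at ωB97M-V/def2-TZVP//B3LYP-D3(BJ)/def2-SVP in the gas phase. Against that number, the blind forecast of 46.0 kcal/mol for the barrier in electronic energy above the minimum at the reactant end of the path at ωB97M-V/def2-TZVP//B3LYP-D3(BJ)/def2-SVP in the gas phase came out 5.5 kcal/mol too low.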